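Start with the drawing and claim nothing beyond it: `Clc1ccccc1[N:3]=[N+:6]=[N-:7].C1CC1[C:8]#[CH:9]>>Clc1ccccc1-[n:3]1[n:6][n:7][cH:9][c:8]1C1CC1`. N3 is bonded to a benzene ring, and the ring carbon next to that position carries a chlorine. C8 bears a cyclopropyl group, while C9 bears a hydrogen. The step drawn here, read from left to right, is a 1,3-dipolar cycloaddition of an azide to an alkyne. Partner A is `[N-:7]=[N+:6]=[N:3]c1ccccc1Cl`, which bears N3, N6 and N7, and partner B is `[CH:9]#[C:8]C1CC1`, which bears C8 and C9.

What has to change? Two bonds form: N3-C8 and N7-C9. The product carries a five-membered ring, and the bonds N6-N7 and C8-C9 both lie in it. Several things remain open, and the drawing settles none of them. Is there an intermediate between the two ends? How long are the new contacts at the saddle point? Which partner gives electrons, and what does each one pay to be bent into shape?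

The sceptic's test of a saddle point comes ahead of any geometry, and here the optimised structure has a single imaginary frequency of 404i cm-1. Its contacts come to 2.27 Å for N3-C8 and 2.08 Å for N7-C9 at the transition state. Where do those lengths stand against the finished ring? The path ends with N3-C8 measuring 1.37 Å at the product end of the path and N7-C9 measuring 1.36 Å. As for an intermediate, along the path the bonds change in one stage.

What has to be known next is how much bond exists at those distances. By bond order is meant the Wiberg bond order in the IAO basis, by charge the IAO charge, at B3LYP-D3(BJ)/def2-SVP. The saddle point carries an N3-C8 bond order of 0.23 at the transition state and an N7-C9 bond order of 0.35. And the bonds inside the partners? Here the calculation has an N6-N7 bond order of 2.10 and a C8-C9 bond order of 2.49. How far has each new bond come? N3-C8 has made 19% of its change in bond order, and N7-C9 has made 26% of its change in bond order. Where does that place the saddle point between the two ends? The two forming bonds have made 22% of their change in bond order on average, and this is an early transition state.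

Now the question of electrons. The orbitals offer two routes, and the gap from the HOMO of partner A to the LUMO of partner B at B3LYP-D3(BJ)/def2-SVP, 7.3 eV, is larger than the gap from the HOMO of partner B to the LUMO of partner A at B3LYP-D3(BJ)/def2-SVP, 5.6 eV. And the charge carried by each partner? Partner B has given up 0.06 e of charge at the transition state, and partner A has taken up 0.06 e of charge at the transition state.

Only at this point does an energy belong in the argument. Unless something else is named, barriers are counted from the separated molecules and given in electronic energy, in the gas phase, at ωB97M-V/def2-TZVP//B3LYP-D3(BJ)/def2-SVP. How high is the climb? The calculation gives a barrier of 17.3 kcal/mol at ωB97M-V/def2-TZVP//B3LYP-D3(BJ)/def2-SVP in the gas phase, in electronic energy, above the separated molecules.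

What does the bending cost each partner, and what comes back from their contact? The 18.2 kcal/mol of electronic energy to distort partner A, the 7.9 kcal/mol of electronic energy to distort partner B and the electronic interaction energy of -14.0 kcal/mol between them add up to the barrier of 12.1 kcal/mol in electronic energy above the separated molecules at B3LYP-D3(BJ)/def2-SVP in the gas phase.

One question is left: where does the step end? For the whole step the calculation arrives at a reaction energy of -73.9 kcal/mol at ωB97M-V/def2-TZVP//B3LYP-D3(BJ)/def2-SVP in the gas phase, in electronic energy, between the separate, relaxed molecules of the two sides.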